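`COC(=O)[C:7](C#N)=[N+:5]=[N-:9].C[C:6]#[CH:4]`

Groups at the reacting atoms, as drawn: C7 of the diazo compound carries a methyl ester group and a cyano group, C6 of the alkyne carries a methyl group, and C4 at the alkyne's end carries one hydrogen: `COC(=O)[C:7](C#N)=[N+:5]=[N-:9].C[C:6]#[CH:4]>>COC(=O)[C@@:7]1(C#N)[N:5]=[N:9][CH:4]=[C:6]1C`. As drawn, from left to right, this step is a 1,3-dipolar cycloaddition of a diazo compound to an alkyne.

The left side has two molecules. One is the open diazo compound, where C7 is double-bonded to N5, N5 bears a formal plus charge, and the terminal N9 bears a formal minus charge. The other is propyne, with C6 and C4 joined by a triple bond. The right side is one neutral molecule with a ring of five atoms, in the order C7, N5, N9, C4, C6. C7-C6 and N9-C4 are the two new bonds: C7 pairs with the methyl-bearing C6, and N9 pairs with the hydrogen-bearing C4. As drawn, no bond breaks outright. C7-N5 drops to a single bond, and C6-C4 drops to a double bond. In the ring, N5 and N9 are double-bonded to each other. C7 now has four different partners, namely the ester carbon, the cyano carbon, N5 and C6, and it is drawn as a stereocentre with one defined configuration.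

A reaction energy is the difference between the separate, relaxed molecules of the two sides; both levels are run on one set of geometries, from B3LYP-D3(BJ)/def2-SVP; all energies are electronic energies in the gas phase. This step's reaction energy is -40.4 kcal/mol at B3LYP-D3(BJ)/def2-SVP and -42.5 kcal/mol at ωB97M-V/def2-TZVP; the shift is -2.1 kcal/mol. Over 479 counted steps of this class, the median shift is -2.4 kcal/mol, with eight of ten between -4.2 kcal/mol and -0.6 kcal/mol; this step is among those counted and lies inside that span. On a further step of the class, its reaction energy at B3LYP-D3(BJ)/def2-SVP less 2.4 kcal/mol stands for the one at ωB97M-V/def2-TZVP, allowing 1.8 kcal/mol, as far as that span reaches from the median; it is the shift's spread that the margin measures: how near either level comes to the true value is another matter. On this step: -40.4 kcal/mol less 2.4 kcal/mol gives -42.8 kcal/mol, against -42.5 kcal/mol at ωB97M-V/def2-TZVP; 0.3 kcal/mol apart, inside the margin.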